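In `COCC[CH2:2][C:1](=[O:3])[N-:5][N+:8](C)(C)C>>COCC[CH2:2][N:5]=[C:1]=[O:3].C[N:8](C)C`, C2-N5 has to form, and C2-C1 and N5-N8 have to break.

The step drawn here, read from left to right, is a Curtius-type rearrangement of an N-acyl aminimide, the carbon group passing from the acyl carbon to nitrogen as the tertiary amine leaves.

Look at what sits on those atoms. C1 is the acyl carbon: it carries O3 as a carbonyl oxygen, the chain through C2, and N5. C2 is a plain methylene, the start of a chain with a methoxy group at its far end. N5 bears the formal minus charge and N8 the formal plus, and N8 also holds three methyl groups. Those methyl groups leave with N8 as the amine `CN(C)C`. The other product, `COCC[CH2:2][N:5]=[C:1]=[O:3]`, has C2 on N5, and C1-N5 rises to a double bond.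

Does N8 leave before C2 moves, does C2 move before N8 leaves, or do all three bonds shift in one go?

To start with, the reactant has C2-C1 at 1.52 Å at the reactant end of the path and N5-N8 at 1.47 Å. The saddle point shows C2-N5 at 2.01 Å and C2-C1 at 1.77 Å and N5-N8 at 2.24 Å at the transition state, with a single imaginary frequency of 549i cm-1. The new bond settles at C2-N5 at 1.44 Å at the product end of the path.

By bond order is meant the Wiberg bond order in the IAO basis, by charge the IAO charge, at B3LYP-D3(BJ)/def2-SVP. On that count, how far has each bond come? N5-N8 stands at 77% of its change in bond order at the transition state, C2-C1 stands at 47% of its change in bond order and C2-N5 stands at 34% of its change in bond order. As for the sequence, along the path C2-N5 lags behind N5-N8 and along the path N5-N8 changes before C2-C1. Is there a stop on the way? Along the path the bonds change in one stage. Where between reactant and product does the saddle point lie? This is a central transition state, and on average the three forming and breaking bonds stand at 53% of their change in bond order at the transition state.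

What of the bonds around C1? The saddle point has a C1-N5 bond order of 1.74 and a C1-O3 bond order of 1.67.

The drawing puts a formal plus on N8 and a formal minus on N5. What happens to those charges as the amine pulls away? The calculation places 0.17 e on N8 at the reactant end of the path and -0.13 e on N8 at the transition state. For the other nitrogen, the figures are -0.47 e on N5 at the reactant end of the path and -0.32 e on N5 at the transition state.

Now the cost of the step. Energies are given in free energy (low modes after Grimme, 1 M) at ωB97M-V/def2-TZVP//B3LYP-D3(BJ)/def2-SVP in the gas phase and a barrier is counted from the minimum at the reactant end of the path, unless something else is named. The climb comes out as a barrier of 31.2 kcal/mol above the minimum at the reactant end of the path, in free energy (low modes after Grimme, 1 M) at ωB97M-V/def2-TZVP//B3LYP-D3(BJ)/def2-SVP in the gas phase. The step closes with a reaction energy of -25.8 kcal/mol between the minima at the two ends of the path, in free energy (low modes after Grimme, 1 M) at ωB97M-V/def2-TZVP//B3LYP-D3(BJ)/def2-SVP in the gas phase.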